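`C[C:8](F)=[C:1]=O.FC(F)[CH:3]=[O:6]>>C[C@:8]1(F)[C:1](=O)[O:6][C@H:3]1C(F)F`

`CO[C:8](C)=[C:1]=O.FC(F)[CH:3]=[O:6]>>CO[C@@:8]1(C)[C:1](=O)[O:6][C@H:3]1C(F)F`

One class holds both reactions shown: taken from left to right as drawn, either one is a [2+2] cycloaddition of a ketene with a carbonyl compound to a beta-lactone.

The single change between the two structures is the group on C8: a fluorine atom in the fluoro member, and a methoxy group, bound through its oxygen, in the methoxy member. On the left-hand side of each reaction stand two separate molecules. One is the ketene, with C8 doubly bonded to C1 and C1 doubly bonded to its oxygen. The other is an aldehyde, the same one in both members, with C3 doubly bonded to O6 and a difluoromethyl group on C3. On the right-hand side stands one molecule, the beta-lactone, a four-membered ring. Its ring runs from C8 through C1, O6 and C3 back to C8. Two bonds form in both members: C8-C3 joins the two carbons, and C1-O6 joins the ketene carbon C1 to the aldehyde oxygen. C8-C1 drops to a single bond, and C3-O6 drops to a single bond. The changed group stands directly on C8 on both sides, an atom whose bonds change. On the left C8 is a carbon of the ketene; on the right it is a ring carbon, bonded to both C1 and C3.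

Either member's reaction energy is a difference between the separate, relaxed molecules of the two sides: right-hand side less left-hand side; a difference of 1.0 kcal/mol or less is too close to call; above that, the lower reaction energy is the more negative or less positive one; the level B3LYP-D3(BJ)/def2-SVP and the gas phase are common to the four reaction energies; the same structures, optimised at B3LYP-D3(BJ)/def2-SVP, are used for both kinds of energy, and the harmonic frequencies come from that level; each free energy is that of ideal gases at 1 atm and 298.15 K; two molecules end as one in both reactions: translation and rotation are given up for vibration, a loss of entropy that the free energy counts and the electronic energy does not. The fluoro member has a reaction energy of -49.7 kcal/mol in electronic energy, the methoxy member one of -47.4 kcal/mol: the fluoro member is lower in reaction energy by 2.3 kcal/mol. The reaction energies in free energy are -31.4 kcal/mol (the fluoro member) and -28.5 kcal/mol (the methoxy member): a difference of 2.9 kcal/mol, and the fluoro member lies lower. The difference, the methoxy member's reaction energy less the fluoro member's, is what a formal exchange would cost or give: the methoxy member's reaction forwards together with the fluoro member's backwards. The shifts from electronic energy to free energy are +18.3 kcal/mol (the fluoro member) and +18.9 kcal/mol (the methoxy member): the difference goes from +2.3 kcal/mol to +2.9 kcal/mol, a change of 0.6 kcal/mol. For this class the count runs over 461 pairs, which draw on 357 reactions: a pair's difference changes by a median of 0.3 kcal/mol, against 18.1 kcal/mol for a reaction energy alone, both as sizes; in eight pairs out of ten the change is 0.7 kcal/mol or less; a lower member is named in electronic energy in 393 pairs; in free energy that member stays lower in 378, gives way in none, and the call is too close in 15; this pair was itself counted. Looking ahead to the next pair of this class, the difference in electronic energy is kept as the estimate in free energy, with 0.7 kcal/mol either way covering eight cases out of ten; in 378 of the 393 ranked pairs the lower member stays the same; one reaction energy alone shifts by 18.1 kcal/mol in the median, at least double the 0.3 kcal/mol of a difference; the 0.7 kcal/mol reflects how the differences scatter, not how accurate the harmonic treatment is. Carried over unchanged, this pair's difference would be off by 0.6 kcal/mol, within the 0.7 kcal/mol allowed; the fluoro member stays the lower member, in electronic energy and in free energy.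

How often such an estimate holds was counted on some computed cases of the class; for further cases it may hold less often.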